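In `N#CC[N:7]=[N+:3]=[N-:2].c1ccc([C:4]#[CH:9])nc1>>N#CC[n:7]1[n:3][n:2][c:4](-c2ccccn2)[cH:9]1`, the bonds to be made are N7-C9 and N2-C4; no bond is broken outright, and N3-N2 and C9-C4 remain as links between the same atoms. As drawn, from left to right, this step is a 1,3-dipolar cycloaddition of an azide to an alkyne. The azide `N#CC[N:7]=[N+:3]=[N-:2]` is a chain of three nitrogen atoms. N7 is the inner end: it carries a methylene group, and that methylene carbon carries a cyano group. N3 stands in the middle with a formal positive charge, and N2 is the outer end, with a formal negative charge and no substituent. The alkyne `[CH:9]#[C:4]c1ccccn1` is a pyridine ring with an ethynyl group on the ring carbon next to the ring nitrogen. Its two reacting atoms are C4, which bears the pyridine ring, and C9, the terminal carbon, which bears one hydrogen; C9-C4 is the triple bond of the alkyne. As drawn, the substituted nitrogen N7 meets the hydrogen-bearing carbon C9, and the unsubstituted nitrogen N2 meets the pyridine-bearing carbon C4. The cyano group and the pyridine ring carry no labelled atoms and stay attached as drawn. In the product `N#CC[n:7]1[cH:9][c:4](-c2ccccn2)[n:2][n:3]1` the new bonds N7-C9 and N2-C4 close a five-membered ring of three nitrogen and two carbon atoms, a triazole. N7 now bears the cyanomethyl group, C9 its hydrogen and C4 the pyridine ring, and the formal charges of the azide are gone. Barriers from the separated molecules, in electronic energy, in the gas phase, on geometries optimised at B3LYP-D3(BJ)/def2-SVP. From B3LYP/def2-SVP to B3LYP-D3(BJ)/def2-SVP this step's barrier goes from 19.2 kcal/mol to 13.7 kcal/mol: by -5.5 kcal/mol. Eight of ten of the 131 steps of its class computed alike show a move between -8.0 kcal/mol and -5.2 kcal/mol, with a median of -6.6 kcal/mol: this step lies inside that span. For a next step of this class computed alike: add the class's median to the barrier at B3LYP/def2-SVP and allow for 1.4 kcal/mol: in eight of ten or more of these steps the sum lay that near the barrier at B3LYP-D3(BJ)/def2-SVP. For this step the sum is 12.6 kcal/mol and the barrier at B3LYP-D3(BJ)/def2-SVP 13.7 kcal/mol: 1.1 kcal/mol apart, within the allowance; taken as it is, the barrier at B3LYP/def2-SVP misses that at B3LYP-D3(BJ)/def2-SVP by 5.5 kcal/mol; this step is itself among the 131 steps counted.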